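The forecaster could see the structures, the bonds that change, the level and the medium, but it could see no number of the calculation. I stay with what it could see. I write the step down: `CC[C:4]([CH:6]=[CH2:9])=[CH2:5].C=CC(=O)[CH:1]=[CH2:2]>>C=CC(=O)[C@@H:1]1[CH2:9][CH:6]=[C:4](CC)[CH2:5][CH2:2]1`. The step drawn here, read from left to right, is a Diels-Alder reaction. Partner A is `[CH2:9]=[CH:6][C:4](=[CH2:5])CC`, which bears C4, C5, C6 and C9, and partner B is `C=CC(=O)[CH:1]=[CH2:2]`, which bears C1 and C2.

I read the drawing slowly. C5 and C9 are the two ends of the four-carbon chain of partner A. C4 carries the ethyl group. C1 and C2 are the double bond of partner B that reacts. C1 carries the carbonyl group. The other double bond of partner B stays as drawn, and so does the carbonyl group. Two bonds form: C9-C1 and C5-C2. C6-C4 rises to a double bond. C9-C6 drops to a single bond. C4-C5 drops to a single bond. C1-C2 drops to a single bond. The product ring runs through C1, C9, C6, C4, C5 and C2, so it has six atoms.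

The forecaster reasoned that the ethyl group on C4 would push density toward C9 most strongly, which is probably mistaken, as an alkyl group there pushes it mainly toward C5. It reasoned that the ketone would make C2 the more electrophilic carbon. From its premise about the ethyl group, the forecaster inferred that pairing C9 with C1 and C5 with C2 would leave those two sites, C9 and C2, unmatched. It expected a slight imbalance between the forming bonds. It guessed a length for each of them, with C5-C2 slightly shorter than C9-C1. The forecaster thought that both bonds should still be long at the saddle point. It expected the reactants to be slightly distorted there. It concluded that the transition state should be early. It guessed one barrier figure for an alkyl-bearing partner A meeting an open-chain ketone in partner B.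

Now I go through the calculation in order: geometry, bonding, energy. At the saddle point the reacting atoms form a ring of six atoms, and the shape is endo. The calculation locates this point with a single imaginary frequency of 383i cm-1. The path runs in one stage.

I take the forming bonds one at a time. The optimised structure has C9-C1 measuring 2.59 Å at the transition state. The forecast of 2.30 Å for C9-C1 turned out 0.29 Å too short. The other forming bond comes in with C5-C2 measuring 2.09 Å. The forecast of 2.22 Å for C5-C2 turned out 0.13 Å too long, which counts as a hit. For scale, I set beside them C9-C1 measuring 1.56 Å at the product end of the path and C5-C2 measuring 1.55 Å.

That finishes the lengths. I turn to the bonding. The charges are IAO charges and the bond orders are of Wiberg's kind, in the IAO basis, at B3LYP-D3(BJ)/def2-SVP. What do the two forming bonds look like? They show a bond order of 0.20 for C9-C1 at the transition state and a bond order of 0.45 for C5-C2. C9-C1 has covered 20% of the way to its product bond order, and C5-C2 has covered 44% of the way to its product bond order. On average the two forming bonds stand at 32% of their change in bond order. The step has a synchronicity of 0.62 at the transition state. The blind forecast that the transition state would be early holds: the saddle point is early.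

What of the bonds already drawn in partner A? I read a bond order of 1.30 for C6-C4 at the transition state, a bond order of 1.62 for C9-C6 and a bond order of 1.44 for C4-C5. In partner B I read a bond order of 1.46 for C1-C2. Does charge pass between the molecules? Here partner A has given up 0.14 e of charge at the transition state, and partner B has taken up 0.14 e of charge at the transition state.

Energy comes next. Unless something else is named, an energy here is an electronic energy at ωB97M-V/def2-TZVP on geometries from B3LYP-D3(BJ)/def2-SVP in the gas phase and a barrier is counted from the separated molecules. For the whole step I note a -47.1 kcal/mol reaction energy at ωB97M-V/def2-TZVP//B3LYP-D3(BJ)/def2-SVP in the gas phase, in electronic energy, between the separate, relaxed molecules of the two sides. What does reaching the saddle point cost the two molecules? The 17.7 kcal/mol of electronic energy to distort partner A, the 8.1 kcal/mol of electronic energy to distort partner B and the electronic interaction energy of -20.1 kcal/mol between them add up to the barrier of 5.7 kcal/mol in electronic energy above the separated molecules at B3LYP-D3(BJ)/def2-SVP in the gas phase. How high is the climb? It comes out as a barrier of 13.7 kcal/mol at ωB97M-V/def2-TZVP//B3LYP-D3(BJ)/def2-SVP in the gas phase, in electronic energy, above the separated molecules. The blind forecast of 14.5 kcal/mol for the barrier in electronic energy above the separated molecules at ωB97M-V/def2-TZVP//B3LYP-D3(BJ)/def2-SVP in the gas phase turned out 0.8 kcal/mol too high, which counts as a hit.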